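Let us put the two structures on the board. The forecaster's first thought on seeing them was that the hydrazone nitrogen and the oxime nitrogen should act as the two ends of one conjugated chain of four atoms. We can read the chain off the open form `N/[N:2]=[C:1](N)/[CH:6]=[N:3]\O`: N2, C1, C6, N3. C1 bears an amino group, N2 bears another, and N3 bears the hydroxy group. In the product `N[n:2]1[n:3](O)[cH:6][c:1]1N` the same four atoms make a four-membered ring. The bond N3-N2 forms, and nothing else changes its connectivity.

We go through the forecaster's argument while the board is still free of numbers. The forecaster reasoned that a closure to so small a ring should cost a great deal of energy. It reasoned that the conjugation of the open chain would be given up. It thought that two neighbouring ring nitrogens with their lone pairs would make a poor product. The forecaster argued that a single bond between two nitrogens should be weak, and that the lone pairs and the amino and hydroxy groups would repel one another on the approach. The forecaster assumed that the amino group on C1 would stabilise the open chain over the ring. From all this it expected the barrier to stand above that of an all-carbon closure of the same type. The forecaster inferred that the transition state should look like the product, because the product would lie above the reactant. It therefore expected the nitrogen-nitrogen distance to be already contracted at the saddle point.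

Now we turn to the computed path, and we begin with geometry. The reacting atoms form a ring of four atoms at the saddle point, which carries a single imaginary frequency of 364i cm-1. The optimised saddle point has N3-N2 at 2.09 Å at the transition state. On that distance, the forecast of 1.90 Å for N3-N2 was 0.19 Å too short. For reference, the ring itself ends with N3-N2 at 1.58 Å at the product end of the path.

How high is the climb? We need a convention here: unless something else is named, an energy here is an electronic energy at ωB97M-V/def2-TZVP on geometries from B3LYP-D3(BJ)/def2-SVP in the gas phase, and a barrier is counted from the minimum at the reactant end of the path. The calculation finds a barrier of 60.6 kcal/mol in electronic energy above the minimum at the reactant end of the path at ωB97M-V/def2-TZVP//B3LYP-D3(BJ)/def2-SVP in the gas phase. The blind forecast of 56.0 kcal/mol for the barrier in electronic energy above the minimum at the reactant end of the path at ωB97M-V/def2-TZVP//B3LYP-D3(BJ)/def2-SVP in the gas phase was 4.6 kcal/mol too low. We also note a reaction energy in electronic energy between the minima at the two ends of the path at ωB97M-V/def2-TZVP//B3LYP-D3(BJ)/def2-SVP in the gas phase that comes to 42.8 kcal/mol.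

What remains is how far the bonds have come at the top. A word on definitions: the charges are IAO charges and the bond orders are of Wiberg's kind, in the IAO basis, at B3LYP-D3(BJ)/def2-SVP. The new bond shows an N3-N2 bond order of 0.47 at the transition state, and N3-N2 has made 52% of its change in bond order. Around the ring we find a C1-N2 bond order of 1.21, a C1-C6 bond order of 1.49 and a C6-N3 bond order of 1.23. In the calculation, along the path the bonds change in one stage. As to where the saddle point sits on the path, the blind forecast that the transition state would be late does not hold: this is a central transition state.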